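On seeing the two cumulated partners, the forecaster thought of a ring closure between them. The forecaster reasoned that a four-membered ring made in one step should cost a good deal of energy. It reasoned further that the second pi bond on each partner could steady developing charge (mistakenly for the allene partner, where that bond cannot spread a positive charge on the central carbon), so the climb should come out below that of a plain olefin pair.

For my own reference, the structures. The reactants are the allene `C=[C:7]=[CH2:9]` and the isocyanate `N=[C:2]=[O:4]`, and the product is the single molecule `[H]/N=[C:2]1/[O:4][C:7](=C)[CH2:9]1`. Reading the drawings side by side: C9-C2 forms and C7-O4 forms, so the ring holds four atoms, namely C2, O4, C7 and C9. The methylene group outside the ring stays on C7, and the imine nitrogen stays on C2.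

Now the forecaster's geometry argument. The forecaster judged C2 to be the electrophilic atom of the isocyanate, and it pictured C9 as the nucleophilic end of the allene pi bond. The forecaster therefore expected the carbon-carbon contact to be the tighter of the two at the saddle point. Positive charge was expected to build on C7, where the forecaster mistakenly thought the remaining allene pi bond would steady it; that pi bond in fact lies at right angles to the orbital that would empty. The oxygen was expected to be only reaching toward C7, so that contact should be the longer one. The forecaster thought one tight contact and one open contact would average out. It also thought the product would sit only somewhat below the reactants, so it guessed a central transition state.

What does the calculation give for the geometry? The saddle point shows C9-C2 at 1.84 Å and C7-O4 at 2.08 Å at the transition state. A note on definitions: bond orders are Wiberg bond orders in the IAO basis and charges are IAO charges, at B3LYP-D3(BJ)/def2-SVP on the data set's geometries. On how far each new bond has come: C9-C2 has made 53% of its change in bond order at the transition state, and C7-O4 has made 23% of its change in bond order. The comparison of the two is plain: at the transition state, C9-C2 is further along than C7-O4. Averaged over both, on average the two forming bonds stand at 38% of their change in bond order at the transition state. For the other two bonds of the ring the calculation gives C9-C7 with a bond order of 1.30 and C2-O4 with a bond order of 1.43. For the charges on the carbon-carbon pair, the calculation gives a charge of -0.42 e on C9 and a charge of 0.46 e on C2. For the other pair it gives a charge of 0.25 e on C7 and a charge of -0.50 e on O4.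

Then the energies, with the convention written down once: barriers are counted from the separate reactants, each as the data set optimised it on its own; unless something else is named they are given in electronic energy, in the gas phase, at B3LYP-D3/TZVP. The energies are the RGD1 data set's own, at B3LYP-D3/TZVP; the set assigned the saddle point to this reaction with a trained classifier and reports no path followed from it at a DFT level; bond orders and charges are ours, at B3LYP-D3(BJ)/def2-SVP on the data set's geometries. The calculation gives a 53.2 kcal/mol barrier in electronic energy at B3LYP-D3/TZVP in the gas phase (above the separate reactants, each as the data set optimised it on its own). Between the two sides it gives a reaction energy of -1.6 kcal/mol in electronic energy at B3LYP-D3/TZVP in the gas phase (between the molecules of the two sides, each as the data set optimised it on its own). For the way back it gives a 54.8 kcal/mol reverse barrier in electronic energy at B3LYP-D3/TZVP in the gas phase (above the product as the data set optimised it on its own).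

Now the verdicts, item by item. On the carbon-carbon contact: the blind forecast of 2.02 Å for C9-C2 at the transition state came out 0.18 Å too long. On the carbon-oxygen contact: the forecast of 2.25 Å for C7-O4 came out 0.17 Å too long. On the position of the saddle point: the blind forecast that the transition state would be central does not hold: this is an early transition state. On the height of the climb: the blind forecast of 36.0 kcal/mol for the barrier in electronic energy at B3LYP-D3/TZVP in the gas phase (above the separate reactants, each as the data set optimised it on its own) came out 17.2 kcal/mol too low.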